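Bonds to make and break in `O=[N+]([O-])c1ccc([C:1]#[N+:6][O-:4])cc1.COC(=O)[C:2]#[C:9]C(F)(F)F>>COC(=O)[c:2]1[o:4][n:6][c:1](-c2ccc([N+](=O)[O-])cc2)[c:9]1C(F)(F)F`: C1-C9 and O4-C2 are the two to make, and the drawing marks none to break outright. As drawn, from left to right, this step is a 1,3-dipolar cycloaddition of a nitrile oxide to an alkyne.

Note to self on the nitrile oxide: it is a chain of three atoms, C1, N6 and O4, with C1 triple-bonded to N6 and N6 singly bonded to O4. The formal charges as drawn are plus on N6 and minus on O4. C1 carries a benzene ring, and that ring has a nitro group para to C1, so this is a para-nitrophenyl nitrile oxide. The ends of the chain are C1 and O4, and those are the two atoms that take on new partners.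

The alkyne is the other molecule: C2 triple-bonded to C9, with a different group at each end. C2 carries a methyl ester, attached through the carbonyl carbon. C9 carries a trifluoromethyl group. The alkyne is unsymmetrical, so there are two ways to pair its ends with the ends of the chain, and the drawn product has C1 on C9 and O4 on C2.

C1-C9 joins carbon to carbon, and O4-C2 joins oxygen to carbon. New in the product is a five-membered ring running C2, O4, N6, C1, C9, with one oxygen, one nitrogen and three carbons. The drawn triple bonds C1-N6 and C9-C2 are now bonds of that ring, and N6 and O4 carry no formal charge. C1 bears the nitrophenyl group, C9 the trifluoromethyl group and C2 the ester.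

Counted from the separated molecules; in this class two molecules meet at the saddle point; all at B3LYP-D3(BJ)/def2-SVP in the gas phase, the geometries and harmonic frequencies too. The energy that vibrations keep at absolute zero, the zero-point energy, differs between starting point and saddle point: that difference is added. A correction of +0.3 kcal/mol leads from 6.1 kcal/mol in electronic energy to 6.4 kcal/mol with zero-point energy. 118 reactions of the class are counted: their median correction is +0.6 kcal/mol, and four of five run from +0.3 kcal/mol to +1.0 kcal/mol. For a further reaction of the class: its electronic barrier plus 0.6 kcal/mol, margin 0.4 kcal/mol: enough in at least four of five counted reactions. For this reaction the sum is 6.7 kcal/mol, the computed barrier 6.4 kcal/mol: a gap of 0.3 kcal/mol, inside the margin.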